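`F[C:1]1=[C:6](c2ccccc2)[O:9][C:5](=[O:4])[C:10]1=[O:3]>>[O+:4]#[C-:5].F[C:1]([C:6](c1ccccc1)=[O:9])=[C:10]=[O:3]`

`c1ccc([C:6]2=[C:1](C3OCCO3)[C:10](=[O:3])[C:5](=[O:4])[O:9]2)cc1>>[O+:4]#[C-:5].c1ccc([C:6](=[O:9])[C:1](C2OCCO2)=[C:10]=[O:3])cc1`

Read from left to right, both reactions drawn here are of one class: each is a loss of carbon monoxide from a furan-2,3-dione to an alpha-oxoketene.

Same in the fluoro member and the 1,3-dioxolan-2-yl member: a five-membered ring of four carbons and one oxygen, with a phenyl group on C6. Going round the ring, C1 is double-bonded to C6, C6 is bonded to the ring oxygen O9, O9 to C5, C5 to C10, and C10 closes back to C1. C5 and C10 each carry a carbonyl oxygen, O4 on C5 and O3 on C10, so the two carbonyl groups are neighbours, and C5 is the ester carbon on O9.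

In both reactions two bonds break, O9-C5 and C5-C10, and no bond forms as drawn. That cuts C5 out of the ring and leaves an open chain. In the chain, C1-C6 drops to a single bond, O9-C6 rises to a double bond, and C10-C1 rises to a double bond; in the departing carbon monoxide, C5-O4 rises to a triple bond.

The one group that differs stands on C1: a fluorine atom in the fluoro member, and in the 1,3-dioxolan-2-yl member a saturated five-membered ring with two oxygens, joined to C1 through the carbon between them. C1 stands in neither breaking bond; it is bonded directly to C10, one end of C5-C10.

The products of each reaction are carbon monoxide and an alpha-oxoketene: O3 on C10 at the ketene end, and on C1 the varied group and C6, now a ketone carbon with its phenyl group and O9.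

One set of geometries, from the gas phase, serves both media; a barrier means, for both members, the height above the reactant at its lowest located minimum; gaps of 1.0 kcal/mol or less are left uncalled; every barrier below is an electronic energy at B3LYP-D3(BJ)/def2-SVP.

The fluoro member comes to a barrier of 36.3 kcal/mol in the gas phase, the 1,3-dioxolan-2-yl member to one of 32.4 kcal/mol: the two lie 3.9 kcal/mol apart, and the 1,3-dioxolan-2-yl member has the lower barrier.

For the fluoro member the barrier in a conductor-like polarizable continuum model of toluene is 38.0 kcal/mol, for the 1,3-dioxolan-2-yl member it is 33.9 kcal/mol: the two lie 4.1 kcal/mol apart, and the 1,3-dioxolan-2-yl member has the lower barrier.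

Between the gas phase and the conductor-like model of toluene the two barriers move by +1.7 kcal/mol (the fluoro member) and +1.5 kcal/mol (the 1,3-dioxolan-2-yl member); with its sign, as the 1,3-dioxolan-2-yl member's barrier less the fluoro member's, the gap reads -3.9 kcal/mol and then -4.1 kcal/mol: a move of 0.2 kcal/mol.

Taking the counted pairs of the class together, 345 pairs of 238 reactions, the sizes of the moves have these medians: 1.6 kcal/mol for a barrier, 0.2 kcal/mol for a gap; for eight of ten gaps the move is 0.5 kcal/mol or less; among the 196 pairs with a called gap in the gas phase the order is the same in the conductor-like model of toluene for 185, the other way round for none and too close to call for 11; this pair is one of those counted.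

For a further pair of this class, the gap in the conductor-like model of toluene is estimated as the gap in the gas phase, plus or minus 0.5 kcal/mol in eight cases of ten; against a gap's 0.2 kcal/mol, a barrier's own median move is 1.6 kcal/mol: twice as much or more; the 0.5 kcal/mol comes from the spread of the gaps' moves and holds nothing of the error of the continuum model.

This pair's own move of the gap, 0.2 kcal/mol, lies within the 0.5 kcal/mol of eight in ten; and the order stands: the lower barrier is the 1,3-dioxolan-2-yl member's in the gas phase and in the conductor-like model of toluene.

How often such an estimate holds was counted on some computed cases of the class; for further cases it may hold less often.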